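`O=c1o[cH:5][cH:3][cH:8][c:6]1C(F)(F)F.c1coc([C:1]#[CH:4])n1`

What does replacing the trifluoromethyl group on C6 with a chloro group do to the barrier when this ring meets the oxazolyl alkyne?

Start with the drawing and read it slowly, with no number in mind: `O=c1o[cH:5][cH:3][cH:8][c:6]1C(F)(F)F.c1coc([C:1]#[CH:4])n1>>O=C1O[C@@H:5]2[CH:3]=[CH:8][C@@:6]1(C(F)(F)F)[C:1](c1ncco1)=[CH:4]2`. The ring partner is a six-membered lactone, and the alkyne `[CH:4]#[C:1]c1ncco1` has an oxazole ring on one of its two triple-bonded carbons. The other member of the pair has the ring `O=c1o[cH:5][cH:3][cH:8][c:6]1Cl`, with chloro in place of trifluoromethyl. Two bonds form, C6-C1 and C5-C4. C6 stands beside the lactone carbonyl carbon and bears the varied group, while C1 bears the oxazole ring. C5 is the ring carbon bonded to the lactone oxygen, and C4 is the alkyne carbon that carries a hydrogen. So the change sits directly on an atom that gains a bond. In the product, C8-C3 rises to a double bond, C6-C8 and C3-C5 drop to single bonds, and C1-C4 drops to a double bond.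

Now take a forecast made from the structures alone. The forecaster reasoned that the size of the group on C6 would count for more than its electronic pull. The forecaster expected the lone pairs of chloro to feed some electron density into C6. The forecaster argued that the trifluoromethyl group would offer no such lone pairs. It thought the new bond at C6 would have to pass close to that group and the oxazole ring on C1. Turning C6 into a quaternary centre should also ask for more with trifluoromethyl than with chloro. The forecaster concluded that the chloro member would have the lower barrier. It expected the pull of the trifluoromethyl group to offset part of that effect. The forecaster also guessed a figure for the gap.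

Energies are given in electronic energy at ωB97M-V/def2-TZVP//B3LYP-D3(BJ)/def2-SVP in the gas phase, unless something else is named, and a barrier is counted from the separated molecules. The direction of the effect comes next: the blind forecast that the chloro member would have the lower barrier holds: the barrier in electronic energy above the separated molecules at ωB97M-V/def2-TZVP//B3LYP-D3(BJ)/def2-SVP in the gas phase for the trifluoromethyl member, 24.4 kcal/mol, is higher than that for the chloro member, 22.1 kcal/mol. As for its size, the blind forecast of 2.0 kcal/mol for the gap by which the chloro member would lie below the other, both barriers taken in electronic energy above the separated molecules at ωB97M-V/def2-TZVP//B3LYP-D3(BJ)/def2-SVP in the gas phase, came out 0.3 kcal/mol too small, which counts as a hit. Side by side, the barrier in electronic energy above the separated molecules at ωB97M-V/def2-TZVP//B3LYP-D3(BJ)/def2-SVP in the gas phase of the trifluoromethyl member lies 2.3 kcal/mol above that of the chloro member.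

Now go to the transition states, and ask of each member how its two forming bonds stand, C6-C1 at the changed carbon and C5-C4 at the other end of the diene. To follow how far each bond has come, note that the bond orders are of Wiberg's kind, in the IAO basis, at B3LYP-D3(BJ)/def2-SVP. At the transition state of the trifluoromethyl member, C5-C4 is further along than C6-C1. Turning to the other member, C5-C4 is further along than C6-C1 at the transition state of the chloro member. Now place the pair next to each other: the two members are about the same in the mean share of their change in bond order that the two forming bonds have made, the share of its change in bond order that C6-C1 has made, the share of its change in bond order that C5-C4 has made and the synchronicity, all at the transition state.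

Where along the path do these saddle points sit? The transition state is early in both members.

And where does the step end, once C6-C1 and C5-C4 are both made? The reaction energy in electronic energy between the separate, relaxed molecules of the two sides at ωB97M-V/def2-TZVP//B3LYP-D3(BJ)/def2-SVP in the gas phase for the chloro member, -38.3 kcal/mol, and that for the trifluoromethyl member, -39.2 kcal/mol, are about the same.

Finally, set the gap you have already seen beside this comparison: the barrier in electronic energy above the separated molecules at B3LYP-D3(BJ)/def2-SVP in the gas phase for the chloro member, 14.9 kcal/mol, is lower than that for the trifluoromethyl member, 16.3 kcal/mol.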